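The bonds to make and break can be read straight off `CC[C:1]#[N+:2][CH2-:4].CN(C)[C:8]#[N:9]>>CC[C:1]1=[N:2][CH2:4][N:9]=[C:8]1N(C)C`. Two new bonds have to be made: C1-C8, which joins the two molecules carbon to carbon, and C4-N9, which joins them carbon to nitrogen. Every atom of the two starting molecules ends up in the one product. As drawn, from left to right, this step is a 1,3-dipolar cycloaddition of a nitrile ylide to a nitrile.

Take the partners one at a time. The nitrile ylide `CC[C:1]#[N+:2][CH2-:4]` has a chain of three atoms, C1, N2 and C4, with the formal plus on N2 and the formal minus on C4. C1 is joined to N2 by a triple bond as drawn, and it carries an ethyl group. C4 is a methylene end with two hydrogens and no other substituent. The nitrile `CN(C)[C:8]#[N:9]` brings two reacting atoms, C8 and N9, joined by a triple bond. C8 carries a dimethylamino group, so a nitrogen with two methyl groups sits directly on this reacting carbon. N9 is the bare end of the molecule and carries nothing.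

Now the product, `CC[C:1]1=[N:2][CH2:4][N:9]=[C:8]1N(C)C`. The ethyl-bearing end of the ylide has taken the carbon of the nitrile, and the methylene end has taken the nitrogen. Read round the ring, the atoms run C1, N2, C4, N9, C8 and back to C1, so the ring is five-membered, with three carbons and two nitrogens. No atom is lost on the way, and no bond on the drawing breaks outright. C8-N9, a triple bond in the nitrile, drops to a double bond in the ring. C1 is now doubly bonded to N2. C4-N2 is drawn as a single bond on both sides of the arrow. C4 ends up as a ring methylene between the two nitrogens, N2 and N9. The ethyl group stays on C1 and the dimethylamino group stays on C8, and these two carbons are now neighbours in the ring. The formal plus and minus of the ylide are gone from the drawn product.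

How far a bond has come means the share that it has made of its change in Wiberg bond order between the path's two ends; energies are electronic, at B3LYP-D3(BJ)/def2-SVP, in the gas phase, counted from the complex of the two partners. The barrier comes to 13.8 kcal/mol, the reaction energy to -60.9 kcal/mol. At the saddle point C1-C8 measures 2.39 Å (bond order 0.23) and C4-N9 measures 2.34 Å (bond order 0.21). There the two forming bonds have come 22% of their way on the mean; in its class, 32 steps computed alike, the median is 23% and eight of ten lie between 18% and 24%: this step lies inside that span. Up to a reaction energy of -57.0 kcal/mol, their median, these steps make up the more downhill half, with saddle points at a median of 22%; the other half at 24%: in this class the bonds have come less far at the saddle points of the more downhill steps; this step is of the more downhill half. Three classes, computed alike and ordered by their median reaction energies, each with that median and, behind it, the median of how far the bonds have come at its saddle points: this step's own class, 32 steps: -57.0 kcal/mol, 23%; 470 steps of the kind a 1,3-dipolar cycloaddition of an azide to an alkene: -20.4 kcal/mol, 35%; 495 steps of the kind a cheletropic loss of sulfur dioxide from a 3-sulfolene to a diene: +1.0 kcal/mol, 54%. Within 5 points of the median of this step's class: there lie eight of ten or more of its steps, and so much a next step of the class has to allow for; less far the more downhill that next step is. At the more reliable ωB97M-V/def2-TZVP the median reaction energy for the cheletropic loss of sulfur dioxide from a 3-sulfolene to a diene would be about +14 kcal/mol in place of +1.0 kcal/mol.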